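`N#C[C:4]([CH:1]=[CH2:2])=[CH2:9].C1CC1[CH:8]=[S:6]`

C2-C8 and C9-S6: these are the two bonds that have to form, and you can read them off the reaction as drawn, `N#C[C:4]([CH:1]=[CH2:2])=[CH2:9].C1CC1[CH:8]=[S:6]>>N#C[C:4]1=[CH:1][CH2:2][C@H:8](C2CC2)[S:6][CH2:9]1`. As drawn, from left to right, this step is a hetero-Diels-Alder reaction of a diene with a thiocarbonyl compound. What are the two molecules? The diene is `[CH2:2]=[CH:1][C:4](=[CH2:9])C#N`, a chain of four carbons, C9, C4, C1 and C2, with double bonds at C4-C9 and C2-C1 and a cyano group on C4. The thiocarbonyl compound is `[S:6]=[CH:8]C1CC1`, where C8 carries a double bond to S6, one hydrogen and a cyclopropyl group. Which end of the diene takes which atom? The methylene end C2 takes C8, and the methylene end C9 takes S6. And what becomes of the double bonds you started with? C4-C9 drops to a single bond, C2-C1 drops to a single bond, and C8-S6 drops to a single bond, while C1-C4 rises to a double bond. Now look at the product, `N#C[C:4]1=[CH:1][CH2:2][C@H:8](C2CC2)[S:6][CH2:9]1`. New in it is a six-membered ring of S6 and five carbons. C8 is now a stereocentre, bearing S6, C2, the cyclopropyl group and its hydrogen, and S6 now bears two carbons, C8 and C9. Both barriers count from the separated molecules, at B3LYP-D3(BJ)/def2-SVP, with geometries and harmonic frequencies of that level, as ideal gases at 298.15 K and 1 atm each; in this class two molecules meet at the saddle point. From electronic to Gibbs free energy a barrier adds three changes: zero-point energy, thermal enthalpy, and entropy times minus the temperature. This step's correction, +14.3 kcal/mol, is the barrier in free energy, 19.4 kcal/mol, less the electronic barrier, 5.1 kcal/mol. The entropy term alone comes to +13.5 kcal/mol: at the saddle point two molecules move as one unit, and free motion has turned into vibration. +14.7 kcal/mol is the median correction over 148 of the class's steps, and +13.8 kcal/mol to +15.8 kcal/mol holds four in five of them; the step told here lies inside that range. For a further step of the class: its electronic barrier plus 14.7 kcal/mol, margin 1.1 kcal/mol: enough in at least four of five counted steps. For this step the sum is 19.8 kcal/mol, the computed barrier 19.4 kcal/mol: a gap of 0.4 kcal/mol, inside the margin.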